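The bonds to be made and broken stand in the reaction as drawn, `CCCc1ccc(-[c:5]2[n:7][s:8][c:2](=O)[o:3]2)o1>>CCCc1ccc([C:5]#[N+:7][S-:8])o1.O=[C:2]=[O:3]`: none is made between atoms that start apart, and two break, C5-O3 and S8-C2. As drawn, from left to right, this step is a loss of carbon dioxide from a 1,3,4-oxathiazol-2-one to a nitrile sulfide.

The reactant, `CCCc1ccc(-[c:5]2[n:7][s:8][c:2](=O)[o:3]2)o1`, carries two rings, both five-membered, joined by a single bond. One is a furan. The other is the heterocycle that reacts, and going round it the atoms stand in the sequence C5, N7, S8, C2, O3, with O3 bonded back to C5. O3 thus links C5 directly to C2, and the way round the other side of the ring goes through N7 and S8. C2 is a carbonyl carbon: it carries an oxygen outside the ring, and its ring neighbours are S8 and O3. C5 has N7 and O3 as ring neighbours, and its remaining bond runs to a furan carbon next to the furan oxygen. The other carbon next to the furan oxygen bears a propyl group. N7, S8 and O3 carry no substituent, and no reacting atom bears a hydrogen.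

The bonds that break share no atom; C2-O3 lies between them on one side of the ring, and C5-N7 and the nitrogen-sulfur bond on the other. Breaking C5-O3 parts the ring oxygen from the carbon that bears the furan, and breaking S8-C2 parts the sulfur from the carbonyl carbon. The heterocycle thereby comes apart into two molecules, so one molecule goes in and two come out. One fragment consists of C2, O3 and the carbonyl oxygen. That fragment is carbon dioxide, `O=[C:2]=[O:3]`. C2-O3 rises to a double bond. The other fragment is a chain of C5, N7 and S8 that stays attached to the furan: the nitrile sulfide `CCCc1ccc([C:5]#[N+:7][S-:8])o1`. In it C5-N7 is drawn as a triple bond, N7 bears a formal positive charge and S8 a formal negative charge, and S8 stands at the end of the chain with a single bond to N7. The furan ring and its propyl group are drawn alike on both sides of the arrow.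

Energies are electronic, at B3LYP-D3(BJ)/def2-SVP in the gas phase, counted from the minimum at the reactant end of the path; how far a bond has come means the share made of its change in Wiberg bond order between the path's two ends. 34.7 kcal/mol is the barrier, +7.8 kcal/mol the reaction energy. At the saddle point C5-O3 measures 2.04 Å (bond order 0.27) and S8-C2 measures 2.17 Å (bond order 0.54). At the saddle point the two breaking bonds have come 61% of their way on the mean; its class, 237 steps computed alike, has a median of 62%, with eight of ten from 61% to 63%: this step lies at the lower edge of that span, within a point of its end. Halved at the median of their reaction energies, +8.3 kcal/mol, these steps show a median of 62% at the saddle points of the less uphill half and of 62% in the other half: within a point of each other: in this class the two halves do not part; this step is of the less uphill half. Three classes, computed alike and ordered by their median reaction energies, each with that median and, behind it, the median of how far the bonds have come at its saddle points: a 1,3-dipolar cycloaddition of a nitrile imine to an alkyne, 163 steps: -107.9 kcal/mol, 15%; a gas-phase addition of the O-H bond of a single water or alcohol molecule across a carbonyl oxide, 79 steps: -31.0 kcal/mol, 27%; this step's class, 237 steps: +8.3 kcal/mol, 62%. Of every 100 steps of this step's class 100 have the bond in C5-O3's place further along at the saddle point, 0 the one in S8-C2's place, and in 0 the two are level or no call can be made; in this step C5-O3 is the further along. On a next step of this step's class allow for one point to either side of the class's median: eight of ten or more of its steps lie within that. With the geometries unchanged, a better level, ωB97M-V/def2-TZVP, gives this step a barrier of 42.1 kcal/mol and a reaction energy of +17.5 kcal/mol. At ωB97M-V/def2-TZVP the median reaction energy for this step's class would be about +17 kcal/mol in place of +8.3 kcal/mol.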